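`CNC(=O)[C@H]1C[C@@H:5]2[N:6]=[N:1][C@H:2]1[CH:9]=[N:7]2`

The bonds to account for, by label, are C2-N1 and N6-C5, and both break in `CNC(=O)[C@H]1C[C@@H:5]2[N:6]=[N:1][C@H:2]1[CH:9]=[N:7]2>>CNC(=O)[C@H]1C[CH:5]=[N:7][CH:9]=[CH:2]1.[N:1]#[N:6]`. The step drawn here, read from left to right, is a retro-Diels-Alder loss of dinitrogen from the bridged adduct of an azine and an alkene or allene. No two atoms that are unbonded in the reactant end up bonded on the product side, so nothing forms here as a new connection. The reactant is a neutral bicycle with C2 and C5 as its bridgeheads, each bearing one hydrogen. Three two-atom bridges span them. One is the azo unit, with N1 on C2 and N6 on C5. One is the imine unit, with C9 on C2 and N7 on C5. The third is a saturated two-carbon bridge: a methylene on C5, and on C2 a ring carbon carrying the secondary methylamide group. Any two of the bridges make up a six-membered ring. The product side holds two molecules. One is dinitrogen, made of N1 and N6 alone, and N1-N6 is drawn double in the reactant and triple in dinitrogen. The other is a six-membered ring with N7 as its one nitrogen. In that ring C5-N7 rises to a double bond, C2-C9 rises to a double bond, and N7-C9 drops to a single bond. C2 and C5 are stereocentres as drawn in the reactant, and neither is one in the ring product. A reaction energy here is the product side's energy less the reactant side's, taken between the separate, relaxed molecules of the two sides; the level is B3LYP-D3(BJ)/def2-SVP in the gas phase, for geometries and harmonic frequencies too; the class is one in which one molecule becomes two. In electronic energy the reaction energy is -31.6 kcal/mol, with zero-point energy -35.9 kcal/mol: this step's correction comes to -4.3 kcal/mol. Every vibration keeps some energy even at absolute zero, its zero-point energy; one molecule ends as two, so some vibrations have turned into free motion, and the product side holds less zero-point energy. Leaving the class aside and counting all 8,144 computed steps in which one molecule becomes two, none larger than 24 non-hydrogen atoms, the median of the corrections is -3.8 kcal/mol and four in five fall between -5.0 kcal/mol and -2.4 kcal/mol; for any such step of a class not counted here: take 3.8 kcal/mol off its electronic reaction energy; margin 1.4 kcal/mol. The 538 steps counted for this class have their median correction at -4.1 kcal/mol, and four in five of the corrections lie between -4.4 kcal/mol and -3.8 kcal/mol; this step's own correction lies inside that range. To estimate the reaction energy with zero-point energy of a further step of this class, take 4.1 kcal/mol off its electronic reaction energy and allow 0.3 kcal/mol, as far as that range reaches from the median; the margins told here describe the correction's spread, not the reaction energy's accuracy. The coarser rule, worked on this step, gives -35.4 kcal/mol where the calculation has -35.9 kcal/mol: 0.5 kcal/mol apart, inside the coarser rule's margin of 1.4 kcal/mol. By the class's median, -31.6 kcal/mol less 4.1 kcal/mol, the estimate for this step is -35.7 kcal/mol: a gap of 0.2 kcal/mol to the computed -35.9 kcal/mol, inside the class's margin of 0.3 kcal/mol; here the class's rule comes nearer.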